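What could the forecaster see? It had the structures, the bonds that change, the level, the medium and the question put to it. It had no number of the calculation, and a drawing gives no height, no distance and no bond order. So what does the drawing give?

The reaction as drawn is `C[Si:4](C)(C)[C:7](CC#N)(CC#N)[C:6]#[N:8]>>C[Si:4](C)(C)[N:8]=[C:6]=[C:7](CC#N)CC#N`.

As drawn, from left to right, this step is a 1,3 shift of silicon from carbon to nitrogen in alpha-silyl nitriles.

On the left, C7 is a quaternary carbon: it bears Si4, two cyanomethyl groups and the cyano carbon C6. Si4 carries three methyl groups, and C6 is triple-bonded to N8. On the right, Si4 is bonded to N8, and C7, C6 and N8 form a chain of two cumulated double bonds. So Si4-N8 forms and Si4-C7 breaks in the same step, while C7-C6 rises to a double bond and C6-N8 drops to a double bond.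

From these structures the forecaster pictured a single movement, with the silicon bridging C7 and N8. The forecaster reasoned that the cost of the climb would lie in that bridged arrangement. It argued that a strong silicon-carbon bond would be partly broken before the silicon-nitrogen bond was made. From this the forecaster guessed a figure for the barrier. The forecaster judged that the silicon would stand roughly midway between the two ends. The bond to C7 should be stretched past its normal length, and the bond to N8 should still be long. The forecaster concluded that the transition state would be central, since it expected bond breaking and bond making to have come equally far.

Each of these claims needs its own test. How high is the climb? One convention has to stand ahead of any energy: what follows is electronic energy at ωB97M-V/def2-TZVP on geometries from B3LYP-D3(BJ)/def2-SVP in the gas phase, with each barrier counted from the reactant at its lowest located minimum, wherever nothing else is named. The calculation arrives at a barrier of 47.3 kcal/mol above the reactant at its lowest located minimum, in electronic energy at ωB97M-V/def2-TZVP//B3LYP-D3(BJ)/def2-SVP in the gas phase. The blind forecast of 29.0 kcal/mol for the barrier in electronic energy above the reactant at its lowest located minimum at ωB97M-V/def2-TZVP//B3LYP-D3(BJ)/def2-SVP in the gas phase lies 18.3 kcal/mol under the calculated value. And what separates the two ends of the step? The step as a whole comes to a 3.9 kcal/mol reaction energy between the reactant and the product, each at its lowest located minimum, in electronic energy at ωB97M-V/def2-TZVP//B3LYP-D3(BJ)/def2-SVP in the gas phase.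

Is the structure at the top a saddle point? The optimised geometry has a single imaginary frequency of 335i cm-1. Which bonds stretch in that motion, and in what shares? Si4-N8 makes up 61% of the stretching of the two forming and breaking bonds in the imaginary mode, and Si4-C7 makes up 39% of the stretching of the two forming and breaking bonds in the imaginary mode.

A share of a motion gives no position, and the position of the silicon needs distances. Take the bond that breaks. The calculation follows it from an Si4-C7 distance of 1.98 Å at the reactant end of the path to an Si4-C7 distance of 2.63 Å at the transition state. The forecast of 2.35 Å for Si4-C7 is 0.28 Å shorter than the calculated value. Now the bond that forms. The optimised geometry has an Si4-N8 distance of 2.35 Å. The forecast of 2.05 Å for Si4-N8 is 0.30 Å shorter than the calculated value. The path closes with an Si4-N8 distance of 1.80 Å at the product end of the path.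

Distances leave one thing open: how much bond is present at those lengths. The bond orders are of Wiberg's kind, in the IAO basis and the charges are IAO charges, at B3LYP-D3(BJ)/def2-SVP. The two bonds of the silicon show Si4-N8 with a bond order of 0.17 at the transition state and Si4-C7 with a bond order of 0.17. The chain from C7 to N8 shows C7-C6 with a bond order of 1.29 and C6-N8 with a bond order of 2.36.

Where does the charge stand meanwhile? The silicon shows a charge of 1.09 e on Si4 at the reactant end of the path and a charge of 1.26 e on Si4 at the transition state. The nitrogen shows a charge of -0.23 e on N8 at the reactant end of the path and a charge of -0.35 e on N8 at the transition state. The carbon that the silicon leaves shows a charge of -0.23 e on C7 at the reactant end of the path and a charge of -0.23 e on C7 at the transition state.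

One question remains: how far has each bond come? Si4-N8 has made 20% of its change in bond order, and Si4-C7 has made 80% of its change in bond order. So bond breaking has come further than bond making, not equally far as the forecaster expected. As for the sequence, along the path Si4-N8 lags behind Si4-C7, with a synchronicity of 0.40 at the transition state. On average the two forming and breaking bonds stand at 50% of their change in bond order at the transition state. The blind forecast that the transition state would be central holds: the transition state is central.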